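Two four-membered lactone rings are compared, `CC[C@@:3]1(C2CC2)[CH2:8][C:1](=O)[O:2]1` for the cyclopropyl member and `CCC[C@@:3]1(CC)[CH2:8][C:1](=O)[O:2]1` for the propyl member. In both, the ring atoms are joined in the order C3, C8, C1, O2, with C1 as the carbonyl carbon, and C3 carries an ethyl group. The one change is the second group on C3: a cyclopropyl group in one member, a propyl group in the other. C3-O2 breaks and C8-C1 breaks. C8-C3 rises to a double bond and O2-C1 rises to a double bond, which gives an alkene and carbon dioxide. For the cyclopropyl member the whole step is `CC[C@@:3]1(C2CC2)[CH2:8][C:1](=O)[O:2]1>>CC[C:3](C1CC1)=[CH2:8].O=[C:1]=[O:2]`. The varied group therefore sits directly on an atom that loses a bond.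

The forecaster assumed that the carbon-oxygen bond would be further along in breaking than the carbon-carbon bond, and it reasoned that C3 would become electron-deficient. The forecaster expected the bent ring bonds of a cyclopropyl group to stabilise such a centre much as a vinyl group would. A propyl chain should offer weaker stabilisation from its ordinary carbon-hydrogen and carbon-carbon bonds. The forecaster reasoned that the special bonding of the cyclopropyl group would come into play at the transition state and would stay idle in the tetrahedral reactant. The forecaster concluded that the cyclopropyl member would have the lower barrier, and it guessed a definite gap between the two.

Barriers are counted from the reactant at its lowest located minimum; unless something else is named they are given in electronic energy, in the gas phase, at ωB97M-V/def2-TZVP//B3LYP-D3(BJ)/def2-SVP. The blind forecast that the cyclopropyl member would have the lower barrier holds: the barrier in electronic energy above the reactant at its lowest located minimum at ωB97M-V/def2-TZVP//B3LYP-D3(BJ)/def2-SVP in the gas phase for the cyclopropyl member, 35.6 kcal/mol, is lower than that for the propyl member, 37.4 kcal/mol. As for the size of the effect, the blind forecast of 3.0 kcal/mol for the gap by which the cyclopropyl member would lie below the other, both barriers taken in electronic energy above the reactant at its lowest located minimum at ωB97M-V/def2-TZVP//B3LYP-D3(BJ)/def2-SVP in the gas phase, came out 1.2 kcal/mol too large, which counts as a hit. In the calculation, the barrier in electronic energy above the reactant at its lowest located minimum at ωB97M-V/def2-TZVP//B3LYP-D3(BJ)/def2-SVP in the gas phase of the propyl member lies 1.8 kcal/mol above that of the cyclopropyl member.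

The bond orders are of Wiberg's kind, in the IAO basis and the charges are IAO charges, at B3LYP-D3(BJ)/def2-SVP. The bond to ask about next is the one at the carbon that carries the varied group. At that centre, C3-O2 at the transition state of the propyl member, 2.22 Å, is shorter than that bond at the transition state of the cyclopropyl member, 2.26 Å. C8-C1 starts at the ring neighbour of C3 and breaks in the same step. For this bond, C8-C1 at the transition state of the cyclopropyl member, 1.72 Å, is shorter than that bond at the transition state of the propyl member, 1.76 Å. C3-O2 is further along than C8-C1 at the transition state of the cyclopropyl member, and at the transition state of the propyl member, C3-O2 is further along than C8-C1. Along the path, the transition state is central in both members. On the four ring atoms, the two members are about the same in the charge on C8, the charge on C3, the charge on O2 and the charge on C1, all at the transition state. At the end of the step, the reaction energy in electronic energy between the separate, relaxed molecules of the two sides at ωB97M-V/def2-TZVP//B3LYP-D3(BJ)/def2-SVP in the gas phase for the cyclopropyl member, -3.9 kcal/mol, and that for the propyl member, -4.3 kcal/mol, are about the same. Then, for the level used for the geometries, the barrier in electronic energy above the reactant at its lowest located minimum at B3LYP-D3(BJ)/def2-SVP in the gas phase for the propyl member, 32.6 kcal/mol, is higher than that for the cyclopropyl member, 31.4 kcal/mol.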